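Two bonds have to break in `O=[c:1]1[o:4][c:6](-c2ccc(-c3cccnc3)cc2)[n:2][s:3]1>>O=[C:1]=[O:4].c1cncc(-c2ccc([C:6]#[N+:2][S-:3])cc2)c1`, namely C6-O4 and S3-C1, and none has to form between atoms that stand apart. The reactant `O=[c:1]1[o:4][c:6](-c2ccc(-c3cccnc3)cc2)[n:2][s:3]1` is a five-membered ring made of C1, O4, C6, N2 and S3. C1 is a carbonyl carbon: it stands between O4 and S3 and bears an oxygen outside the ring. C6 stands between O4 and N2, is double-bonded to N2 and carries the aryl group. That group is a benzene ring substituted at its para positions, and its far end bears a pyridine ring, joined through the carbon meta to the pyridine nitrogen. N2 is bonded to S3, and S3 closes the ring back to C1.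

Cutting the ring at two places gives two fragments. Of the ring atoms, two end up in one fragment and three in the other. C1 and O4 stay bonded and, with the exocyclic oxygen, make up carbon dioxide, `O=[C:1]=[O:4]`. O4 keeps C1 as its only neighbour, so C1-O4 rises to a double bond. The exocyclic oxygen has its double bond to C1 on both sides of the equation. C6, N2 and S3 stay together in the other fragment, along with both aryl rings, whose bonds are untouched. C6 has lost O4, and C6-N2 rises to a triple bond. S3 now has N2 as its only neighbour and bears a formal negative charge, while N2 bears a formal positive charge. The product `[S-][N+]#Cc1ccc(-c2cccnc2)cc1` is therefore a nitrile sulfide. The question that the structures leave open is how high the saddle point of this step stands.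

No structure was relaxed in a solvent: each number there rests on single points at the gas-phase geometries and is set against the gas phase; energies are electronic, at B3LYP-D3(BJ)/def2-SVP, the barrier counted from the minimum at the reactant end of the path; 0.5 kcal/mol or less counts as about the same. For this opening of the ring, the calculation gives a barrier of 33.9 kcal/mol in the gas phase. For acetonitrile, the conductor-like model lowers the barrier by 1.3 kcal/mol; SMD lowers it by 1.7 kcal/mol. For toluene, the conductor-like model lowers the barrier by 0.6 kcal/mol; SMD lowers it by 1.0 kcal/mol. Acetonitrile leaves the barrier 0.7 kcal/mol below where toluene leaves it, both in the conductor-like model. The two bonds that break, C6-O4 and S3-C1, are the two that join the carbon dioxide fragment to the rest of the ring. Charges are IAO charges. The labelled atoms are the ring atoms C1, O4, C6, N2 and S3 as drawn; at them C6-O4 and S3-C1 break, C1-O4 rises to a double bond and C6-N2 rises to a triple bond. At the transition state the labelled atoms bear 0.20 e less charge, signs aside, than at the reactant end of the path. In every 100 steps computed alike whose labelled atoms bear over 0.10 e less charge, signs aside, at the transition state, acetonitrile in the conductor-like model lowers the barrier in 31, raises it in 34 and leaves it about the same in 35: this step belongs to the 31 with the lower barrier; in SMD acetonitrile lowers this step's barrier. B3LYP-D3(BJ)/def2-SVP puts this step's gas-phase barrier too low: on the same geometries ωB97M-V/def2-TZVP gives 41.5 kcal/mol.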